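Which groups sit on the atoms that will react? The molecule is `CN(C)C(=O)[C:9]1=[CH:7][CH:6]=[CH:5][C@@:2]1(C)[CH:8]=O`. Its ring has five carbons. C2 carries a methyl group and a formyl group, whose carbon is C8. The two ring neighbours of C2 are not alike. C5 carries a hydrogen and is double-bonded to C6. C9 carries the dimethylamide group and is double-bonded to C7. C6 and C7 are joined by a single bond.

What has to be known about the fork? C8-C2 breaks on both routes, and the open question is where C8 lands.

One route, the shift away from the group, is drawn as `CN(C)C(=O)[C:9]1=[CH:7][CH:6]=[CH:5][C@@:2]1(C)[CH:8]=O>>CN(C)C(=O)[C:9]1=[C:2](C)[C@H:5]([CH:8]=O)[CH:6]=[CH:7]1`. Here C8-C5 forms. C2-C9 rises to a double bond and C6-C7 rises to a double bond, while C5-C6 and C7-C9 each drop to a single bond. C5 ends up holding a hydrogen and the formyl group, and the dimethylamide group stays on the doubly bonded C9.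

The other route, the shift onto the substituted carbon, is drawn as `CN(C)C(=O)[C:9]1=[CH:7][CH:6]=[CH:5][C@:2]1(C)[CH:8]=O>>CN(C)C(=O)[C@@:9]1([CH:8]=O)[CH:7]=[CH:6][CH:5]=[C:2]1C`. This drawing starts from the mirror image of the reactant shown earlier, but either enantiomer can take either route. Here C8-C9 forms. C2-C5 rises to a double bond and C6-C7 rises to a double bond, while C7-C9 and C5-C6 each drop to a single bond. C9 ends up holding the formyl group and the dimethylamide group on one carbon.

What might one expect from these drawings alone? The forecaster reasoned that C8 would press against the dimethylamide group on arriving at C9. The forecaster reasoned that C5 would offer only a hydrogen. The forecaster argued that the shift away from the group would keep the amide conjugated with the ring diene. The forecaster argued that the shift onto C9 would lose that conjugation and would put two carbonyl groups on one carbon. The transition state would inherit part of that penalty. The forecaster expected that the shift away from the group would have the lower barrier.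

The setting, unless another is named: electronic energy, ωB97M-V/def2-TZVP//B3LYP-D3(BJ)/def2-SVP, the gas phase, with a barrier measured from the reactant at its lowest located minimum. Now the two barriers. The blind forecast that the shift away from the group path would have the lower barrier does not hold: the barrier in electronic energy above the reactant at its lowest located minimum at ωB97M-V/def2-TZVP//B3LYP-D3(BJ)/def2-SVP in the gas phase on the shift onto the substituted carbon path, 26.5 kcal/mol, and that on the shift away from the group path, 27.4 kcal/mol, are about the same.

How wide is the gap between them? The barrier in electronic energy above the reactant at its lowest located minimum at ωB97M-V/def2-TZVP//B3LYP-D3(BJ)/def2-SVP in the gas phase of the shift away from the group path and that of the shift onto the substituted carbon path lie 0.9 kcal/mol apart, which counts as about the same. For the verdict on the fork, the shift onto the substituted carbon path and the shift away from the group path lie too close to name a winner.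

What can still be asked of the two transition states themselves? Some definitions are needed before any talk of progress: by bond order is meant the Wiberg bond order in the IAO basis, by charge the IAO charge, at B3LYP-D3(BJ)/def2-SVP. As for position along the path, the transition state is central in both paths.

How far have the two changing bonds come on each route, and what of the charges on the migrating carbon and on the carbon it leaves? The two paths are about the same in the mean share of their change in bond order that the two forming and breaking bonds have made, the charge on C8 and the charge on C2, all at the transition state.

Where, then, do the two routes part? One measure is how evenly the bond changes run, and here the synchronicity at the transition state of the shift away from the group path, 0.88, is larger than that at the transition state of the shift onto the substituted carbon path, 0.80. Another is the carbon that receives C8, where the calculation has a charge of -0.09 e on C9 at the transition state of the shift onto the substituted carbon path beside a charge of -0.16 e on C5 at the transition state of the shift away from the group path.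

And what of the products? The reaction energy in electronic energy between the reactant and the product, each at its lowest located minimum at ωB97M-V/def2-TZVP//B3LYP-D3(BJ)/def2-SVP in the gas phase on the shift away from the group path, 0.7 kcal/mol, is lower than that on the shift onto the substituted carbon path, 3.1 kcal/mol.

A final question is what the barriers look like at the level that supplied the geometries: the barrier in electronic energy above the reactant at its lowest located minimum at B3LYP-D3(BJ)/def2-SVP in the gas phase on the shift onto the substituted carbon path, 24.6 kcal/mol, is lower than that on the shift away from the group path, 26.1 kcal/mol.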